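`[CH3:1][OH:4].COc1cccc(C[CH:2]=[O:8])c1`

The bonds that have to be made and broken, among the named atoms C1, O4, H4, H1, C2 and O8, can be read from the reaction as drawn: `[CH3:1][OH:4].COc1cccc(C[CH:2]=[O:8])c1>>[CH2:1]=[O:4].COc1cccc(C[CH2:2][OH:8])c1`. As drawn, from left to right, this step is an uncatalysed transfer of two hydrogens from an alcohol to a carbonyl group.

Two bonds break and two form. H1-C1 breaks and H1-C2 forms, which carries H1 from one carbon to the other. O4-H4 breaks and H4-O8 forms, which carries H4 from one oxygen to the other. Two further bonds change their order: C1-O4 rises to a double bond and C2-O8 drops to a single bond.

The alcohol is methanol. Its carbon, C1, bears three hydrogens, H1 among them, and a single bond to O4, and O4 bears H4. The two unnamed hydrogens on C1 stay there in the drawn change. The carbonyl partner is an aldehyde. C2 is its carbonyl carbon, double-bonded to O8, and it bears one hydrogen and a methylene group. That methylene group joins C2 to a benzene ring of six carbons, and the ring carries a methoxy group meta to the methylene group. Neither molecule bears a formal charge as drawn.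

On the right of the arrow stand formaldehyde and a primary alcohol. New in formaldehyde is the double bond between C1 and O4, with two hydrogens on C1. New in the alcohol are the bonds H1-C2 and H4-O8: C2 now bears two hydrogens and the methylene group, and O8 bears the former H4.

The geometries come from B3LYP-D3(BJ)/def2-SVP; the barriers, electronic energies in the gas phase, count from the separated molecules. Between B3LYP/def2-SVP and B3LYP-D3(BJ)/def2-SVP this step's barrier moves by -4.2 kcal/mol: from 25.5 kcal/mol to 21.3 kcal/mol. The class's own record, 92 steps computed alike: a median move of -5.1 kcal/mol, eight of ten from -6.5 kcal/mol to -4.1 kcal/mol: this step lies inside that span. The barrier at B3LYP/def2-SVP with the class's median added came within 1.4 kcal/mol of the barrier at B3LYP-D3(BJ)/def2-SVP in eight of ten or more of these steps: allow for as much on a next step of the class. For this step the sum is 20.4 kcal/mol and the barrier at B3LYP-D3(BJ)/def2-SVP 21.3 kcal/mol: 0.9 kcal/mol apart, within the allowance; with nothing added the two barriers lie 4.2 kcal/mol apart; this step is one of the 92 steps counted. On the same geometries the more reliable ωB97M-V/def2-TZVP gives this step a barrier of 30.0 kcal/mol.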